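`N#CC[N:2]=[N+:5]=[N-:7].C[C:4](C)=[CH2:1]>>C[C:4]1(C)[N:7]=[N:5][N:2](CC#N)[CH2:1]1`

`N#CC[N:2]=[N+:5]=[N-:7].CO[C:4](C)=[CH2:1]>>CO[C@:4]1(C)[N:7]=[N:5][N:2](CC#N)[CH2:1]1`

The pair shown is made of two reactions of a single class: from left to right as drawn, a 1,3-dipolar cycloaddition of an azide to an alkene each time.

A single group separates the two structures: C4 bears two methyl groups in the methyl member, and in the methoxy member a methoxy group, attached through its oxygen, stands in place of one of them. The left-hand side of each member holds two separate molecules. One is the azide, a chain of N2, N5 and N7 with a cyanomethyl group on N2. The other is an alkene whose methylene carbon C1 is doubly bonded to C4. In the azide, N5 carries a formal positive charge and N7 a formal negative charge; the right-hand side carries neither. The right-hand side of each member is one molecule, a five-membered ring of C1, N2, N5, N7 and C4. Two bonds are new there: N2-C1 forms and N7-C4 forms. C1-C4 drops to a single bond, and N2-N5 drops to a single bond. The changed group sits directly on C4, an atom whose bonds change, on both sides: on the alkene carbon at the left, and on the ring carbon bonded to N7 and C1 at the right. In the methoxy member, this ring carbon bears four different substituents and is drawn with one configuration.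

Gas phase and electronic energy are common to the four reaction energies; the four numbers rest on the structures optimised at B3LYP-D3(BJ)/def2-SVP; one definition serves both members: right-hand side less left-hand side, taken between the separate, relaxed molecules of the two sides; which member has the lower, that is the more negative, reaction energy is said only for differences above 1.0 kcal/mol.

For the reaction energy at M06-2X/def2-TZVP the calculation returns -32.0 kcal/mol for the methyl member and -27.9 kcal/mol for the methoxy member, so that the methyl member lies 4.1 kcal/mol lower.

The reaction energies at ωB97M-V/def2-TZVP are -35.1 kcal/mol (the methyl member) and -31.3 kcal/mol (the methoxy member); the two differ by 3.8 kcal/mol, with the methyl member the lower.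

The difference, the methoxy member's reaction energy less the methyl member's, is itself a reaction energy: that of a formal exchange, the methoxy member's reaction run forwards and the methyl member's run backwards.

The methyl member's reaction energy shifts by -3.1 kcal/mol between M06-2X/def2-TZVP and ωB97M-V/def2-TZVP; the methoxy member's shifts by -3.4 kcal/mol; that takes the difference from +4.1 kcal/mol to +3.8 kcal/mol: a change of 0.3 kcal/mol.

The count for this class covers 490 pairs built from 505 reactions: this change of level shifts a reaction energy by 3.4 kcal/mol and the difference within a pair by 0.2 kcal/mol, median sizes; in eight pairs out of ten the difference changes by at most 0.4 kcal/mol; of 333 pairs with a lower member at M06-2X/def2-TZVP, that member is still the lower at ωB97M-V/def2-TZVP in 317, the other one in none, and the call is too close in 16; this pair is part of that count.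

For one more pair from the class, the difference at M06-2X/def2-TZVP serves as the estimate at ωB97M-V/def2-TZVP, to within 0.4 kcal/mol eight times out of ten; in 317 of the 333 ranked pairs the lower member stays the same; the 0.2 kcal/mol of a difference compares with 3.4 kcal/mol for a reaction energy on its own: at least double; agreement between the two settings is counted; the accuracy of either level is a separate matter.

This pair: a change of 0.3 kcal/mol in the difference, within the 0.4 kcal/mol that covers eight pairs in ten; at M06-2X/def2-TZVP as at ωB97M-V/def2-TZVP, the lower reaction energy belongs to the methyl member.

How often such an estimate holds was counted on some computed cases of the class; for further cases it may hold less often.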